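All that the forecaster could see was a pair of structures, the bonds that change, the level and the medium; it could see no length at the transition state and no energy. The reaction stood before it like this: `CC(C)O[C:6](=[O:8])[CH:10]=[C:1]=[O:5].CC[CH:2]=[O:3]>>CC[C@@H:2]1[O:8][C:6](OC(C)C)=[CH:10][C:1](=[O:5])[O:3]1`. As drawn, from left to right, this step is a [4+2] cycloaddition of an alpha-oxoketene with a carbonyl compound to a 1,3-dioxin-4-one. Partner A is `CC(C)O[C:6](=[O:8])[CH:10]=[C:1]=[O:5]`, which bears C1, O5, C6, O8 and C10, and partner B is `CC[CH:2]=[O:3]`, which bears C2 and O3.

What can be read off the drawing? O8 is the carbonyl oxygen on C6, and C6 also carries the isopropoxy group. C10 links C6 to C1, and C1 is the ketene carbon, double-bonded to O5. In the other partner, C2 is double-bonded to O3 and carries the ethyl group. O8-C2 and C1-O3 form, and the drawn product has a six-membered ring. O8-C6, C10-C1 and C2-O3 each drop to a single bond, and C6-C10 rises to a double bond.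

What would a chemist infer from that alone? The forecaster judged the ketene carbon C1 strongly electrophilic. It reasoned that O3 would be the best nucleophile present. The forecaster argued that the ester oxygen O8 would be a weaker attacker on a modestly electrophilic C2. One would then expect C1-O3 to be drawn tight at the transition state, while O8-C2 should stay stretched. The forecaster expected a strongly exothermic closure, and it reasoned that the transition state should sit early. It guessed a height for the barrier above the complex of the two partners and a length for each forming bond.

What has to be known, then? The plainest test is distance: how close has O3 come to C1? The optimised structure has C1-O3 measuring 1.93 Å at the transition state; the forecast of 1.85 Å for C1-O3 was 0.08 Å too short, which counts as a hit. And at the other end, between O8 and C2? Here the calculation has O8-C2 measuring 2.19 Å. The forecast of 2.45 Å for O8-C2 was 0.26 Å too long. A length needs a yardstick: what do the same bonds measure once they are made? The path ends with C1-O3 measuring 1.40 Å at the product end of the path and O8-C2 measuring 1.44 Å.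

Distances still leave open how much bonding is there. By bond order is meant the Wiberg bond order in the IAO basis, by charge the IAO charge, at B3LYP-D3(BJ)/def2-SVP. For the forming bonds the calculation reports C1-O3 with a bond order of 0.31 at the transition state and O8-C2 with a bond order of 0.16. What of the bonds drawn to change their order? Among them are C6-C10 with a bond order of 1.16, C10-C1 with a bond order of 1.46 and C2-O3 with a bond order of 1.67. How far along is all this, as a share of the whole change? The two forming bonds have made 25% of their change in bond order on average, with a synchronicity of 0.69 at the transition state. The blind forecast that the transition state would be early holds: this is an early transition state.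

Has charge moved between the partners on the way there? Partner A has taken up 0.13 e of charge at the transition state. Which pairing of frontier orbitals lies closer? The gap from the HOMO of partner A to the LUMO of partner B at B3LYP-D3(BJ)/def2-SVP, 6.5 eV, is larger than the gap from the HOMO of partner B to the LUMO of partner A at B3LYP-D3(BJ)/def2-SVP, 5.3 eV.

Now the energies, and a sceptic asks first what they are counted in: the level is ωB97M-V/def2-TZVP//B3LYP-D3(BJ)/def2-SVP in the gas phase and the energies are given in electronic energy, unless something else is named; a barrier is counted from the complex of the two partners. How much does the closure release? The step carries a reaction energy of -16.0 kcal/mol in electronic energy between the minima at the two ends of the path at ωB97M-V/def2-TZVP//B3LYP-D3(BJ)/def2-SVP in the gas phase. What does it cost to bring each partner into its transition-state shape? The electronic distortion energy of partner A at B3LYP-D3(BJ)/def2-SVP in the gas phase, 16.2 kcal/mol, is larger than that of partner B, 4.1 kcal/mol. Against that stands an electronic interaction energy of -20.7 kcal/mol between the two distorted partners at the transition state at B3LYP-D3(BJ)/def2-SVP in the gas phase. How high, in the end, is the barrier itself? With the saddle point and the minima on both sides kept as optimised at B3LYP-D3(BJ)/def2-SVP, the barrier in electronic energy above the complex of the two partners in the gas phase comes to 5.0 kcal/mol at B3LYP-D3(BJ)/def2-SVP, 7.2 kcal/mol at B3LYP-D3(BJ)/def2-TZVP, 10.1 kcal/mol at M06-2X/6-311+G(d,p), 7.3 kcal/mol at ωB97X-D/def2-SVP and 8.6 kcal/mol at ωB97M-V/def2-TZVP. The blind forecast of 11.0 kcal/mol for the barrier in electronic energy above the complex of the two partners at ωB97M-V/def2-TZVP//B3LYP-D3(BJ)/def2-SVP in the gas phase was 2.4 kcal/mol too high.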